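On the nitrone `COC(=O)C[N+:4](=[CH2:1])[O-:3]`, the reacting carbon C1 is a methylene end with two hydrogens, double-bonded to N4. N4 carries the formal positive charge and also bears O3, which carries the formal negative charge and has nothing else attached. The third group on N4 is a methylene carrying a methyl ester group, and neither of these takes part in any bond change as drawn. On the alkene `NC(=O)[CH:9]=[CH2:6]`, C6 is a methylene end with two hydrogens, and C9 bears one hydrogen and a primary amide group, attached through its carbonyl carbon. The two partners give `COC(=O)C[N:4]1[CH2:1][CH2:6][C@@H:9](C(N)=O)[O:3]1`.

The step drawn here, read from left to right, is a 1,3-dipolar cycloaddition of a nitrone to an alkene.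

Two bonds form. C1-C6 forms between the two methylene ends, and O3-C9 forms between the nitrone oxygen and the amide-bearing carbon. C1-N4 drops to a single bond, and C6-C9 drops to a single bond. N4 and O3 stay joined to each other in the drawing. At the transition state, the reacting atoms form a ring of five atoms, and its shape is exo, with the amide carbonyl group s-cis to the reacting C6-C9 double bond.

What is new in the product is a five-membered ring of N4, C1, C6, C9 and O3, drawn neutral, with the formal charges gone. C9 is now a stereocentre, drawn as one configuration, and bears O3, C6, the amide group and one hydrogen, while N4 keeps its ester-bearing arm.

Barriers from the complex of the two partners, in electronic energy, in the gas phase, on geometries optimised at B3LYP-D3(BJ)/def2-SVP. The two molecules first bind to a complex that lies 8.8 kcal/mol below them at B3LYP-D3(BJ)/def2-SVP; the saddle point lies above that complex and 0.2 kcal/mol below the separated molecules: hence the barriers here count from the complex. The depth of the complex is no sharp number here: in a double-zeta basis close partners borrow each other's basis functions, and that lowers both the complex and the transition state by a few kcal/mol against the separated molecules. The barrier of this step: 8.6 kcal/mol at B3LYP-D3(BJ)/def2-SVP; 10.7 kcal/mol at B3LYP-D3(BJ)/def2-TZVP; the move, +2.1 kcal/mol. The class's own record, 386 steps computed alike: a median move of +2.5 kcal/mol, eight of ten from +1.7 kcal/mol to +3.1 kcal/mol: this step lies inside that span. For a next step of this class computed alike: add the class's median to the barrier at B3LYP-D3(BJ)/def2-SVP and allow for 0.8 kcal/mol: in eight of ten or more of these steps the sum lay that near the barrier at B3LYP-D3(BJ)/def2-TZVP. On this step itself 8.6 kcal/mol with the median added gives 11.1 kcal/mol, 0.4 kcal/mol from the 10.7 kcal/mol at B3LYP-D3(BJ)/def2-TZVP: within that allowance; without the median added the miss is 2.1 kcal/mol; this step is one of the 386 steps counted.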